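Question: how high is the barrier of the step `COc1ccc(-n2nnnc2C)cc1CO[C@H]1CCC[N@@+:1]([CH2:2][CH:7]=[CH2:8])([O-:6])[C@H]1c1ccccc1>>[O:6]([CH2:8][CH:7]=[CH2:2])[N:1]1[C@@H](c2ccccc2)[C@@H](OCc2c(OC)ccc(-n3c(C)nnn3)c2)CCC1`, and how long are C8-O6 and C2-N1 at its transition state?

On seeing the structures, the forecaster pictured the negatively charged oxygen O6 attacking the alkene terminus C8 through a cyclic transition state. It reasoned that the charge separation of the reactant would disappear in the product. It also reasoned that a weak bond to a cationic nitrogen would be lost. The forecaster argued that this nitrogen-carbon bond should be long and weak, so it should stretch a good deal at the saddle point. The new carbon-oxygen bond should remain long there, and the forecaster judged that it would be slightly the longer of the two. For the barrier, it expected the heavily substituted nitrogen to gain some relief on becoming three-coordinate, which should ease the climb slightly. In the gas phase the oxide oxygen should be especially nucleophilic, which would also ease it. The forecaster argued that the cyclic geometry would cost something, and it judged that the unactivated alkene terminus would be a weak electrophile. The forecaster concluded with one figure for the barrier and one length for each of the two bonds.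

This is a [2,3]-sigmatropic shift of an N-allyl amine oxide. In the reactant N1 carries O6 and the allyl chain through C2, C7 and C8; in the product O6 is bonded to C8 and N1 has lost C2. C8-O6 forms, C2-N1 breaks, C8-C7 turns into a single bond and C7-C2 becomes a double bond.

A neural network potential named OrbMol v2 produced the energies and coordinates. Gas-phase electronic energy is meant, measured from the minimum at the start of the path. The step has a reaction energy of -8.5 kcal/mol from start to end of the path. The calculation finds a 22.9 kcal/mol barrier, and the blind guess of 17.0 kcal/mol for the barrier turned out 5.9 kcal/mol too low. The path started from one initial conformer.

How far have the bonds changed at the transition state? GFN2-xTB supplied the bond orders, of Wiberg's kind. For the bonds that form and break, the computed structure has a C8-O6 bond order of 0.45 in the transition state and a C2-N1 bond order of 0.35. The allyl chain carries a C7-C2 bond order of 1.49 beside a C8-C7 bond order of 1.41.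

Now the lengths, with the breaking bond to begin. The optimised reactant has C2-N1 measuring 1.52 Å at the start of the path. Next comes C2-N1 at 2.01 Å in the transition structure, and the guess of 2.00 Å for C2-N1 was 0.01 Å too short. The new bond appears in the optimised product with C8-O6 of length 1.43 Å at the path's product end. Opposite that stands C8-O6 at 1.93 Å at the transition state, and the guess of 2.10 Å for C8-O6 came out 0.17 Å too long. The guess that C8-O6 would be slightly longer than C2-N1 there did not hold. The potential imitates ωB97M-V with def2-TZVPD. The energy of the saddle point was lowered by three tenths of a kcal/mol, a correction fitted to DFT on steps of this kind.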